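A: Take the reactant, `CO[C:6]1=[N:3][C@H:2](OC(F)(F)F)[CH2:8]1`. It is a four-membered ring of C2, N3, C6 and C8, with one double bond, the one between C6 and N3. C6 carries a methoxy group. C2 carries a trifluoromethoxy group and one hydrogen. C8 is a methylene carbon that joins C2 to C6.

B: Each carbon on N3 bears an oxygen, then, and C8 bears none?

A: Yes. C8 has its two hydrogens and its two ring bonds, nothing else. C2 is also the one stereocentre of the drawing.

B: And the step?

A: As drawn, it is `CO[C:6]1=[N:3][C@H:2](OC(F)(F)F)[CH2:8]1>>CO[C:6](/[N:3]=[CH:2]/OC(F)(F)F)=[CH2:8]`. The product, `C=C(/N=C/OC(F)(F)F)OC`, has no ring at all.

B: Then take it bond by bond. What has to give way to open the ring?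

A: C8-C2 breaks, and it is the one bond lost outright. C8 and C2, neighbours in the ring, become the two ends of a four-atom chain that runs through C6 and N3.

B: What happens to the double bond of the ring?

A: C6-N3 drops to a single bond. C8-C6 rises to a double bond, and N3-C2 rises to a double bond.

B: So the reactant has one double bond in its skeleton and the product has two, with the C6-N3 single bond between them?

A: Yes. Both oxygens stay on their carbons from one side of the arrow to the other, and C2 keeps its hydrogen. It is no stereocentre in the product, though, since it now carries a double bond.

B: What does this opening of the ring cost?

A: No structure was relaxed in a solvent: each number there rests on single points at the gas-phase geometries and is set against the gas phase; energies are electronic, at B3LYP-D3(BJ)/def2-SVP, the barrier counted from the minimum at the reactant end of the path; 0.5 kcal/mol or less counts as about the same. The calculation gives a barrier of 28.6 kcal/mol in the gas phase for the opening of the ring.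

B: With the conductor-like model, acetonitrile raises the barrier by 1.7 kcal/mol; toluene raises it by 0.9 kcal/mol.

A: With SMD, acetonitrile raises the barrier by 2.8 kcal/mol; toluene raises it by 1.8 kcal/mol.

B: The two continuum models part most for acetonitrile: SMD gives a barrier 1.1 kcal/mol higher than the conductor-like model.

A: Charges are IAO charges. The labelled atoms are C2, the carbon with the trifluoromethoxy group, N3, the ring nitrogen, C6, the carbon with the methoxy group, and C8, the methylene carbon; C8-C2 breaks, C8-C6 and N3-C2 rise to double bonds, and C6-N3 drops to a single bond.

B: Signs aside, the labelled atoms bear about as much charge at the transition state as at the reactant end of the path.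

A: In every 100 steps computed alike whose labelled atoms bear about as much charge, signs aside, at the transition state, acetonitrile in the conductor-like model lowers the barrier in 48, raises it in 17 and leaves it about the same in 35: this step belongs to the 17 with the higher barrier; in SMD acetonitrile raises this step's barrier.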